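Let us start at the board with two drawings. `[H]/[N:12]=[C:5](C(N)=O)/[CH:13]=[C:8](/C)[NH2:2]>>[H]/[N:2]=[C:8](C)/[CH:13]=[C:5](/C(N)=O)[NH2:12]` is the first reaction, and `C=[C:6]1[CH-:4][C:1](C)(C)[NH2+:9]1>>C=[C:6]([CH:4]=[C:1](C)C)[NH2:9]` is the second reaction.

We turn to the first reaction and read what goes in. `[H]/[N:12]=[C:5](C(N)=O)/[CH:13]=[C:8](/C)[NH2:2]` is an open chain with three carbon atoms at its core, C5, C13 and C8. C5 is doubly bonded to the imine nitrogen N12, which carries one hydrogen, and C5 also bears a primary amide group. C13 carries a single hydrogen and is doubly bonded to C8. C8 bears a methyl group and the amino nitrogen N2, and one of the hydrogens on N2 is H2. We have, then, an amino end and an imine end, joined through the carbon chain.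

What changes? H2 leaves one nitrogen and arrives at the other: N2-H2 breaks and N12-H2 forms. The chain between the two nitrogens rearranges its double bonds. C8-N2 rises to a double bond, C8-C13 drops to a single bond, C5-C13 rises to a double bond, and C5-N12 drops to a single bond. At the transition state the reacting atoms form a ring of six atoms: H2, N2, C8, C13, C5 and N12. What comes out, `[H]/[N:2]=[C:8](C)/[CH:13]=[C:5](/C(N)=O)[NH2:12]`, has the same groups with the roles of the nitrogens exchanged: N2 is now the imine nitrogen beside the methyl group, and N12 is the amino nitrogen on the carbon that bears the amide group. The amide group and the methyl group stay where they are. How high is the barrier to this hydrogen shift, and what happens to it on the way from electronic energy to free energy?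

The level is ωB97M-V/def2-TZVP on geometries from B3LYP-D3(BJ)/def2-SVP in the gas phase throughout; each barrier is counted from the minimum at the reactant end of the path. The frequencies at B3LYP-D3(BJ)/def2-SVP give the zero-point and thermal terms; the temperature is 298.15 K. From electronic energy to free energy, the first reaction's barrier in kcal/mol reads 7.8, 5.0 (zero-point energy added), 4.7 (enthalpy), 4.8 (free energy, harmonic, 1 atm), 5.1 (free energy, low modes after Grimme, 1 M).

Now the second reaction. What goes in is a ring of four atoms. Its members in `C=[C:6]1[CH-:4][C:1](C)(C)[NH2+:9]1` are C6, C4, C1 and N9. C6 bears a methylene group outside the ring, held by a double bond. C4 carries one hydrogen and a negative formal charge. C1 bears two methyl groups. N9 carries two hydrogens and a positive formal charge, and it is bonded to both C1 and C6.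

One bond is cut here: C1-N9 breaks, and the ring opens. C1-C4 rises to a double bond. No bond forms, and no hydrogen moves; both hydrogens on N9 stay on it. `C=[C:6]([CH:4]=[C:1](C)C)[NH2:9]` is an open chain free of formal charges: N9 is an amino group on C6, C6 keeps its methylene group, and C4 and C1 hold a double bond with the two methyl groups at its end. What does the calculation give for this ring opening in the same five kinds of energy?

For the second reaction, in kcal/mol: 9.6 in electronic energy, 8.3 with zero-point energy, 8.2 as an enthalpy, 8.5 as a free energy (harmonic, 1 atm), 8.3 as a free energy (low modes after Grimme, 1 M).

Let us stand back and set the two drawings next to each other. Both molecules hold nitrogen bonded to a carbon chain with double bonds, and both end with an amino group on a carbon of a carbon-carbon double bond. The first reaction is an open chain on both sides of the arrow, with no formal charge drawn anywhere; the second reaction starts from a ring with two formal charges and ends with neither ring nor charge. The first reaction carries an amide group with its oxygen; the second reaction holds carbon, nitrogen and hydrogen alone. In the first reaction one bond forms and one breaks; in the second reaction one breaks and none forms. The drawings differ in several respects. One or more of the bonds that form or break in the first reaction end at a hydrogen atom, in the second reaction none does; both start from one molecule and end as one.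

What does zero-point energy do to each barrier? In the calculation, zero-point energy shifts the first reaction's barrier by -2.8 kcal/mol and the second reaction's by -1.3 kcal/mol; 1.5 kcal/mol lies between the two steps, and the lower one is the first reaction's. And the step from enthalpy to free energy? From enthalpy to free energy (harmonic, 1 atm) the first reaction's barrier shifts by +0.1 kcal/mol and the second's by +0.3 kcal/mol: the two steps are about the same. Next comes the change of standard state. Moving the standard state from 1 atm to 1 M leaves both free-energy barriers as they are: in each reaction one species goes in and one saddle point comes out.

How do the two zero-point steps sit among other computed reactions of each kind? Among the 2,900 computed reactions from one molecule with a hydrogen among the atoms whose bonds form or break the zero-point step has a median of -3.7 kcal/mol and its first and last tenth at -5.5 kcal/mol and -2.6 kcal/mol: the first reaction's, -2.8 kcal/mol, lies between these two tenths. -1.3 kcal/mol is the second reaction's zero-point step; the 4,051 computed reactions from one molecule with no hydrogen among the atoms whose bonds form or break have a median of -1.8 kcal/mol, with the first tenth at -3.3 kcal/mol and the last at -0.8 kcal/mol: it lies between the two tenths. Where does that leave the two barriers relative to each other? Set against each other, the second reaction's barrier is the higher in both: by 1.8 kcal/mol in electronic energy and by 3.2 kcal/mol in free energy (low modes after Grimme, 1 M), a gap wider by 1.4 kcal/mol. And how common is this contrast in the zero-point step among such pairs? As in 81 of 100 pairs of this kind, the reaction with a hydrogen among the atoms whose bonds form or break has the lower zero-point step.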